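`FC(F)(F)[C:8]#[N+:6][O-:4].c1coc([CH:3]=[O:5])n1>>FC(F)(F)[C:8]1=[N:6][O:4][C@@H:3](c2ncco2)[O:5]1`

`[CH:8]#[N+:6][O-:4].c1coc([CH:3]=[O:5])n1>>c1coc([C@H:3]2[O:4][N:6]=[CH:8][O:5]2)n1`

The two reactions shown share their class: either one, taken from left to right as drawn, is a 1,3-dipolar cycloaddition of a nitrile oxide to a carbonyl group.

One thing separates the two drawings: where the trifluoromethyl member carries a trifluoromethyl group on C8, the hydrogen member carries a hydrogen atom. On the left-hand side of each reaction I see two separate molecules. One is the nitrile oxide, a chain of C8, N6 and O4 with a plus charge on N6 and a minus charge on O4. The other is the aldehyde, whose carbonyl group of C3 and O5 is attached to an oxazole ring. On the right-hand side of each stands one molecule with no formal charges, built around a new five-membered ring of C8, N6, O4, C3 and O5, with the oxazole ring attached at C3. Both members change the same bonds. C8-O5 forms and O4-C3 forms, and no bond is lost outright. C8-N6, a triple bond on the left, is a double bond on the right, and O5-C3 drops to a single bond. The changed group sits on C8 on both sides, right on an atom whose bonds change: on the nitrile carbon at the left, on a ring carbon at the right.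

The four numbers rest on the structures optimised in the gas phase; what is compared throughout is the electronic reaction energy at B3LYP-D3(BJ)/def2-SVP; right-hand side less left-hand side, taken between the separate, relaxed molecules of the two sides: that is either member's reaction energy; lower means more negative or less positive, and a lower member is named only where the two differ by more than 1.0 kcal/mol.

Taken in the gas phase, the reaction energy is -30.9 kcal/mol in the trifluoromethyl member's case and -28.9 kcal/mol in the hydrogen member's; the trifluoromethyl member's reaction energy is the lower of the two, by 2.0 kcal/mol.

The trifluoromethyl member has a reaction energy of -29.0 kcal/mol in a conductor-like polarizable continuum model of acetonitrile, the hydrogen member one of -26.6 kcal/mol, so that the trifluoromethyl member lies 2.4 kcal/mol lower.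

Run the hydrogen member's reaction forwards and the trifluoromethyl member's backwards, on paper: the energy of that exchange is the hydrogen member's reaction energy less the trifluoromethyl member's.

As the medium changes, the trifluoromethyl member's reaction energy shifts by +1.9 kcal/mol, the hydrogen member's by +2.3 kcal/mol; the difference reads +2.0 kcal/mol in the gas phase and +2.4 kcal/mol in the conductor-like model of acetonitrile and so changes by 0.4 kcal/mol.

From 42 reactions of this class 42 pairs were formed and counted: this change of medium shifts a reaction energy by 2.7 kcal/mol and the difference within a pair by 0.4 kcal/mol, median sizes; in eight pairs out of ten the difference changes by at most 0.7 kcal/mol; a lower member is named in the gas phase in 40 pairs; in the conductor-like model of acetonitrile that member stays lower in 37, gives way in none, and the call is too close in 3; this pair was itself counted.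

On a further pair from this class, no correction is applied: the difference in the gas phase is taken over in the conductor-like model of acetonitrile, and eight times out of ten that misses by 0.7 kcal/mol or less; the ranking is kept in 37 of 40 ranked pairs; for a single reaction energy the median shift is 2.7 kcal/mol, two times the difference's 0.4 kcal/mol or more; agreement between the two settings is counted; the accuracy of the continuum model is a separate matter.

The rule, applied to this pair, misses by 0.4 kcal/mol, within the 0.7 kcal/mol allowed; in the gas phase as in the conductor-like model of acetonitrile, the lower reaction energy belongs to the trifluoromethyl member.

How often such an estimate holds was counted on some computed cases of the class; for further cases it may hold less often.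

On the same geometries the more reliable ωB97M-V/def2-TZVP gives gas-phase reaction energies of -40.2 kcal/mol for the trifluoromethyl member and -37.1 kcal/mol for the hydrogen member.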